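Which groups sit on the atoms that react in `CC[C@@:3]1(c2ccc(C(C)=O)cc2)[CH2:1][C:8](=O)[O:2]1>>CC[C:3](c1ccc(C(C)=O)cc1)=[CH2:1].O=[C:8]=[O:2]`? C3 carries an ethyl group and a phenyl ring, and that ring has an acetyl group para to C3. C3 is also a stereocentre, with C1 and O2 as its two remaining neighbours. C1 is a methylene carbon that bears two hydrogens and lies between C3 and C8. C8 is a carbonyl carbon: it holds a doubly bonded oxygen and has single bonds to C1 and O2.

As drawn, from left to right, this step is a loss of carbon dioxide from a beta-lactone ([2+2] cycloreversion to an alkene).

How are these atoms joined in the starting molecule? The drawn molecule `CC[C@@:3]1(c2ccc(C(C)=O)cc2)[CH2:1][C:8](=O)[O:2]1` contains a four-membered ring of C3, C1, C8 and O2, with the ester link running between C8 and O2. C3 bears no hydrogen. The ethyl group, the phenyl ring and its acetyl group all stand outside this ring, and none of their atoms carries a label.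

Which bonds change? Two bonds break: C1-C8 and C3-O2. They lie on opposite sides of the ring and share no atom. C1-C3 rises to a double bond, and O2-C8 rises to a double bond. The doubly bonded oxygen on C8 stays on that carbon.

What is new in the products? In `[CH2:1]=[C:3](CC)c1ccc(C(C)=O)cc1` the new double bond joins C1 and C3, so C1 is now a terminal methylene and C3 bears the ethyl group and the substituted phenyl ring as a stereocentre no longer. The second product, `O=[C:8]=[O:2]`, is carbon dioxide, in which C8 bears two doubly bonded oxygens, O2 being one of them.

Barriers from the reactant at its lowest located minimum, in electronic energy, in the gas phase, on geometries optimised at B3LYP-D3(BJ)/def2-SVP.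

39.6 kcal/mol at M06-2X/def2-TZVP, 39.6 kcal/mol at ωB97M-V/def2-TZVP: this step's barrier moves by 0.0 kcal/mol between the two. Of its class 166 steps are computed alike: for them that move has a median of -0.6 kcal/mol, and eight of ten lie between -1.2 kcal/mol and 0.0 kcal/mol: this step lies at the upper edge of that span. In eight of ten or more of these steps the class's median, added to the barrier at M06-2X/def2-TZVP, gave the barrier at ωB97M-V/def2-TZVP to within 0.6 kcal/mol: on a next step of the class computed alike allow for that much. On this step itself 39.6 kcal/mol with the median added gives 39.0 kcal/mol, 0.6 kcal/mol from the 39.6 kcal/mol at ωB97M-V/def2-TZVP: within that allowance.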